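Notes on one step, for later use. In front of the forecaster: the structures, the bonds that change, the level, the medium and what was asked. Out of its sight: every number of the calculation, so no length, no charge and no energy.

The step as drawn: `O=[N+]([O-])c1ccc(/[CH:9]=[S+:8]/[O-:2])cc1.FC(F)(F)[C:5]#[CH:1]>>O=[N+]([O-])c1ccc([C@H:9]2[S:8][O:2][C:5](C(F)(F)F)=[CH:1]2)cc1`. As drawn, from left to right, this step is a 1,3-dipolar cycloaddition of a sulfine (a thiocarbonyl oxide) to an alkyne. Partner A is `O=[N+]([O-])c1ccc(/[CH:9]=[S+:8]/[O-:2])cc1`, which bears O2, S8 and C9, and partner B is `[CH:1]#[C:5]C(F)(F)F`, which bears C1 and C5.

Reading the labels off the drawing. In partner A, C9 carries one hydrogen and the aryl ring, and the nitro group sits para to C9 on that ring. C9 is double-bonded to S8, and S8 is joined to O2. S8 bears the formal plus charge and O2 the formal minus charge. In partner B, C1 is the terminal alkyne carbon with its hydrogen, and C5 carries the trifluoromethyl group. C9-C1 forms and O2-C5 forms. C1-C5 drops to a double bond and C9-S8 drops to a single bond. Nothing in the drawing breaks outright. The product ring has five atoms: C9, S8, O2, C5 and C1. C9 keeps the aryl ring and becomes a stereocentre.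

Now the forecast. The forecaster reasoned that C9 would be the softest and most polarizable end of the dipole. It reasoned that the trifluoromethyl group would pull electron density from C5, so that C1 should be the carbon best able to accept a nucleophilic approach. The forecaster thought that O2 would have the harder approach, reaching toward the more substituted C5. The forecaster expected O2-C5 to stay noticeably longer than C9-C1 at the transition state.

The barrier came from other points. The forecaster judged that an alkyne would be a stiffer and less willing partner than an alkene here. It reasoned that the nitro group would reduce the nucleophilic character of C9. The forecaster inferred one figure for the barrier above the complex from these points. The forecaster expected a strongly exothermic step, and it judged that the transition state should be central with the forming bonds still long.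

Three questions from here on: how long the new bonds are, how far they have come, how high the top stands. The path has a single stage.

Start at the carbon-carbon contact. The optimised structure has C9-C1 at 2.24 Å at the transition state. The forecast of 2.20 Å for C9-C1 came out 0.04 Å too short, which counts as a hit. Next comes the carbon-oxygen contact, where the structure has O2-C5 at 2.10 Å. The forecast of 2.35 Å for O2-C5 came out 0.25 Å too long. For scale, the finished ring has C9-C1 at 1.51 Å at the product end of the path and O2-C5 at 1.35 Å.

Bond orders next. The charges are IAO charges and the bond orders are of Wiberg's kind, in the IAO basis, at B3LYP-D3(BJ)/def2-SVP. For the pair of new bonds, the bond order of C9-C1 at the transition state, 0.32, and that of O2-C5, 0.30, are about the same. For the old bonds of the two partners, the structure has C9-S8 with a bond order of 1.30 at the transition state, C1-C5 with a bond order of 2.49 and S8-O2 with a bond order of 1.17. Measured along the whole path, C9-C1 stands at 32% of its change in bond order, and O2-C5 stands at 27% of its change in bond order. The two forming bonds have made 29% of their change in bond order on average. The optimised geometry comes with a synchronicity of 0.92 at the transition state. The blind forecast that the transition state would be central does not hold: this is an early transition state.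

Charges on the reacting atoms, with the reactant end beside the transition state for each atom. Partner A shows -0.37 e on C9 at the reactant end of the path and -0.28 e on C9 at the transition state. It also shows -0.74 e on O2 at the reactant end of the path and -0.67 e on O2 at the transition state. Partner B shows -0.17 e on C1 at the reactant end of the path and -0.20 e on C1 at the transition state. Its other carbon shows -0.07 e on C5 at the reactant end of the path and -0.01 e on C5 at the transition state. As whole molecules, the partners carry a net charge of 0.01 e on partner A at the transition state and a net charge of -0.01 e on partner B at the transition state.

Energies last. Unless something else is named, an energy here is an electronic energy at PBE0-D3(BJ)/def2-TZVP on geometries from B3LYP-D3(BJ)/def2-SVP in the gas phase, and a barrier is counted from the complex of the two partners. Begin with what the partners pay to reach their shapes at the top. The electronic distortion energy of partner A at B3LYP-D3(BJ)/def2-SVP in the gas phase, 10.0 kcal/mol, and that of partner B, 9.7 kcal/mol, are about the same. The 10.0 kcal/mol of electronic energy to distort partner A, the 9.7 kcal/mol of electronic energy to distort partner B and the electronic interaction energy of -10.6 kcal/mol between them add up to the barrier of 9.1 kcal/mol in electronic energy above the separated molecules at B3LYP-D3(BJ)/def2-SVP in the gas phase. The other starting point gives a barrier of 13.5 kcal/mol in electronic energy above the complex of the two partners at B3LYP-D3(BJ)/def2-SVP in the gas phase. Keep basis-set superposition in mind: with a double-zeta basis, partners that sit close use each other's basis functions, so the complex and the saddle point both come out a few kcal/mol too low relative to the separated molecules.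

Then the continuum models of acetonitrile. Going from the gas phase to a conductor-like polarizable continuum model of acetonitrile at B3LYP-D3(BJ)/def2-SVP, in electronic energy, raises the barrier, counted from the separated molecules, by 1.5 kcal/mol. Going from the gas phase to the SMD (solvation model based on density) continuum model of acetonitrile at B3LYP-D3(BJ)/def2-SVP, in electronic energy, moves the barrier, counted from the separated molecules, by 0.5 kcal/mol, which counts as about the same.

Final question: how high does the top stand above the complex, level by level? First comes a barrier of 13.3 kcal/mol in electronic energy above the complex of the two partners at B3LYP-D3(BJ)/6-31G(d)//B3LYP-D3(BJ)/def2-SVP in the gas phase. Next comes a barrier of 15.0 kcal/mol in electronic energy above the complex of the two partners at M06-2X/6-31G(d)//B3LYP-D3(BJ)/def2-SVP in the gas phase. Then there is a barrier of 20.1 kcal/mol in electronic energy above the complex of the two partners at ωB97M-V/def2-TZVP//B3LYP-D3(BJ)/def2-SVP in the gas phase. The calculation closes with a barrier of 16.9 kcal/mol in electronic energy above the complex of the two partners at PBE0-D3(BJ)/def2-TZVP//B3LYP-D3(BJ)/def2-SVP in the gas phase. The blind forecast of 21.0 kcal/mol for the barrier in electronic energy above the complex of the two partners at PBE0-D3(BJ)/def2-TZVP//B3LYP-D3(BJ)/def2-SVP in the gas phase came out 4.1 kcal/mol too high.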